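`c1ccc(/[C:1](=[CH:9]/[CH:2]=[CH2:4])[CH:3]=[CH2:7])cc1>>c1ccc([C:1]2=[CH:3][CH2:7][CH2:4][CH:2]=[CH:9]2)cc1`

`N#C/[C:1](=[CH:9]/[CH:2]=[CH2:4])[CH:3]=[CH2:7]>>N#C[C:1]1=[CH:3][CH2:7][CH2:4][CH:2]=[CH:9]1`

Read from left to right, both reactions drawn here are of one class: each is a 6 pi electrocyclic ring closure.

The phenyl member and the cyano member share one reacting skeleton: an open chain of six carbons, running C7, C3, C1, C9, C2, C4, with double bonds drawn at C3-C7, C9-C1 and C2-C4. Each molecule is a conjugated triene, and each end of its chain, C4 and C7, is a methylene carbon. In both reactions C4-C7 forms, and this new bond closes the chain into a ring. No bond breaks. C3-C7 drops to a single bond, as do C9-C1 and C4-C2. C1-C3 rises to a double bond, and so does C2-C9.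

One group is changed, and it stands on C1: a phenyl ring in the phenyl member, a cyano group in the cyano member. C1 is an inner atom of the chain, and it takes on no new neighbour. The atom beside it, C3, is bonded to C7, so the group stands two bonds from C7, an atom of the new bond, and three bonds from C4, the other.

Each product is a cyclohexadiene with a six-membered carbocycle. Its double bonds lie at C1-C3 and C2-C9, C4 and C7 are adjacent methylene carbons, and the changed group remains on C1.

Which barrier is the lower is said only for gaps over 1.0 kcal/mol; both members' barriers are counted from the reactant at its lowest located minimum; both media are asked on one set of geometries, optimised in the gas phase; every barrier below is an electronic energy at B3LYP-D3(BJ)/def2-SVP.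

For the phenyl member the barrier in the gas phase is 26.8 kcal/mol, for the cyano member it is 28.0 kcal/mol: the two lie 1.2 kcal/mol apart, and the phenyl member has the lower barrier.

In a conductor-like polarizable continuum model of acetonitrile one finds a barrier of 26.7 kcal/mol for the phenyl member and of 27.6 kcal/mol for the cyano member; the gap, 0.9 kcal/mol, is too close to call.

Set against the gas phase, the conductor-like model of acetonitrile moves the phenyl member's barrier by -0.1 kcal/mol and the cyano member's by -0.4 kcal/mol; the cyano member's barrier less the phenyl member's makes a gap of +1.2 kcal/mol before the change and of +0.9 kcal/mol after, a move of 0.3 kcal/mol.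

For the 108 pairs counted in this class, which 88 reactions make up, a gap moves by 0.2 kcal/mol in the median where a barrier moves by 0.2 kcal/mol (sizes alone), and by 0.5 kcal/mol or less in eight pairs of ten; the order that is called in the gas phase, in 74 pairs, stands in the conductor-like model of acetonitrile in 67, is turned round in none and is too close to call in 7; this pair is among those counted.

Turning to a further pair of the class, carry the gap over from the gas phase to the conductor-like model of acetonitrile unchanged and allow 0.5 kcal/mol, which covers eight cases of ten; against a gap's 0.2 kcal/mol, a barrier's own median move is 0.2 kcal/mol: no more; the 0.5 kcal/mol comes from the spread of the gaps' moves and holds nothing of the error of the continuum model.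

For this pair the gap's move is 0.3 kcal/mol: within the 0.5 kcal/mol of eight in ten; the order of the two is called in the gas phase and too close to call in the conductor-like model of acetonitrile.

How often such an estimate holds was counted on some computed cases of the class; for further cases it may hold less often.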